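Take this reaction and look at which groups sit on or next to the reacting atoms: `COC[C:3]1=[CH:7][CH2:8][N:9]=[N:6][C@H:4]1c1ccccc1>>COC/[C:3]([CH:7]=[CH2:8])=[CH:4]\c1ccccc1.[N:9]#[N:6]`. As drawn, from left to right, this step is a retro-Diels-Alder loss of dinitrogen from a 3,6-dihydropyridazine to a diene.

Where do you start? With the two carbons that hold the nitrogens. C4 carries a phenyl group and one hydrogen, and it is a stereocentre as drawn. C8 is a methylene carbon, with two hydrogens and no substituent. Next to C4 stands C3, which bears a methoxymethyl group. Next to C8 stands C7, which bears one hydrogen.

What is the reactant as a whole? It is a single molecule with a six-membered ring. The ring members, in sequence, are C3, C7, C8, N9, N6 and C4, so the two nitrogens are neighbours and each is bonded to one ring carbon.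

And the product side? You now have two separate molecules. One is an open-chain diene, a run of four carbons from C8 to C4, with a bare methylene end at C8 and the phenyl group at the other end on C4. The other is dinitrogen, made up of N6 and N9 alone.

Which bonds are gone? C8-N9 breaks, and C4-N6 breaks. Is any pair of atoms newly joined? None is. C8-C7 rises to a double bond, and so does C3-C4. C7-C3 drops to a single bond. N6-N9 rises to a triple bond. As drawn, the phenyl and methoxymethyl groups stand on the same side of the C3-C4 double bond, and C4 is no longer a stereocentre.

The geometries come from B3LYP-D3(BJ)/def2-SVP and stay the same at both levels; by reaction energy is meant the difference between the separate, relaxed molecules of the two sides; all energies are electronic energies in the gas phase. This step's reaction energy is -38.1 kcal/mol at B3LYP/def2-SVP and -33.5 kcal/mol at B3LYP-D3(BJ)/def2-SVP; that is a shift of +4.6 kcal/mol. Over 345 counted steps of this class, the shift has a median of +3.9 kcal/mol, eight of ten from +3.3 kcal/mol to +5.6 kcal/mol; this step, one of those counted, lies inside that span. For a further step of this class, the estimate of the reaction energy at B3LYP-D3(BJ)/def2-SVP is the value at B3LYP/def2-SVP plus 3.9 kcal/mol, give or take 1.7 kcal/mol, that span's farthest reach from its median; it is the shift's spread that the margin measures: how near either level comes to the true value is another matter. This step by the rule: -38.1 kcal/mol plus 3.9 kcal/mol comes to -34.2 kcal/mol; at B3LYP-D3(BJ)/def2-SVP the calculation gives -33.5 kcal/mol, 0.7 kcal/mol away, inside the margin.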